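`CC[C:5]#[N+:8][N-:3]C.FC(F)(F)OC[C:1]#[CH:9]>>CC[c:5]1[n:8][n:3](C)[cH:9][c:1]1COC(F)(F)F`

`C[N-:3][N+:8]#[C:5]c1ccc(F)cc1.FC(F)(F)OC[C:1]#[CH:9]>>C[n:3]1[n:8][c:5](-c2ccc(F)cc2)[c:1](COC(F)(F)F)[cH:9]1`

The pair shown is made of two reactions of a single class: each time, from left to right as drawn, a 1,3-dipolar cycloaddition of a nitrile imine to an alkyne.

Both the ethyl member and the 4-fluorophenyl member start from the same alkyne, with its triple bond between C1 and C9. Both also use a nitrile imine with the same three-atom chain: C5 triply bonded to a positively charged N8, and N8 bonded to a negatively charged N3 that carries a methyl group. The left-hand side of each reaction holds these two separate molecules. The right-hand side holds one molecule, built around a pyrazole ring of five atoms that runs C5, N8, N3, C9, C1 and back to C5.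

Two bonds form in both members: C5-C1 and N3-C9. As drawn, every pair of atoms bonded on the left-hand side is still bonded on the right-hand side. What is gone are the triple bonds between C5 and N8 and between C1 and C9, which are ring bonds on the right-hand side, and the formal charges on N8 and N3.

The one group that changes from member to member is the group on C5. In the ethyl member it is an ethyl group, joined through its methylene carbon. In the 4-fluorophenyl member it is a phenyl ring with fluorine opposite the point of attachment. On the left-hand side this group sits on C5, the end carbon of the nitrile imine and an atom whose bonds change. On the right-hand side it sits on the same atom, now a ring carbon bonded to N8 and C1.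

A difference of 1.0 kcal/mol or less is too close to call; above that, the lower reaction energy is the more negative or less positive one; at neither level is a structure relaxed again: reactants and products stand as optimised at B3LYP-D3(BJ)/def2-SVP; right-hand side less left-hand side, taken between the separate, relaxed molecules of the two sides: that is either member's reaction energy; the reaction energies compared are electronic ones, for the gas phase.

At B3LYP-D3(BJ)/def2-SVP the reaction energy of the ethyl member is -115.6 kcal/mol and that of the 4-fluorophenyl member -116.6 kcal/mol: a difference of 1.0 kcal/mol, too close to call.

The ethyl member's reaction energy at ωB97M-V/def2-TZVP amounts to -116.5 kcal/mol, the 4-fluorophenyl member's to -117.8 kcal/mol: a difference of 1.3 kcal/mol, and the 4-fluorophenyl member lies lower.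

The difference, the 4-fluorophenyl member's reaction energy less the ethyl member's, is itself a reaction energy: that of a formal exchange, the 4-fluorophenyl member's reaction run forwards and the ethyl member's run backwards.

Putting ωB97M-V/def2-TZVP in place of B3LYP-D3(BJ)/def2-SVP shifts the ethyl member's reaction energy by -0.9 kcal/mol and the 4-fluorophenyl member's by -1.2 kcal/mol; the difference between the two changes by 0.3 kcal/mol, from -1.0 kcal/mol to -1.3 kcal/mol.

For 190 counted pairs from 199 reactions of the class, a reaction energy shifts by 2.0 kcal/mol in the median, a difference by 0.4 kcal/mol (sizes only); eight in ten differences change by 1.1 kcal/mol at most; 136 pairs can be ranked at B3LYP-D3(BJ)/def2-SVP, and at ωB97M-V/def2-TZVP the ranking is unchanged in 126, reversed in none and lost, as too close, in 10; this pair was itself counted for the class.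

For a pair of the class that was not counted, the difference at B3LYP-D3(BJ)/def2-SVP serves as the estimate at ωB97M-V/def2-TZVP, to within 1.1 kcal/mol eight times out of ten; of the 136 ranked pairs the ranking survives in 126; single reaction energies are shifted at least twice as much, 2.0 kcal/mol against 0.4 kcal/mol in the median; the 1.1 kcal/mol reflects how the differences scatter, not how accurate either level is.

Carried over unchanged, this pair's difference would be off by 0.3 kcal/mol, within the 1.1 kcal/mol allowed; the call is too close at B3LYP-D3(BJ)/def2-SVP; at ωB97M-V/def2-TZVP the lower reaction energy belongs to the 4-fluorophenyl member.

How often such an estimate holds was counted on some computed cases of the class; for further cases it may hold less often.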